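Around the reacting atoms of `CO[C:7]([O:5][CH2:9][C:3](c1cccc(C#N)c1)=[CH2:1])=[S:8]>>CO[C:7](=[O:5])[S:8][CH2:1][C:3](c1cccc(C#N)c1)=[CH2:9]` stand two groups: a methoxy group on C7 and, on C3, a phenyl ring that bears a cyano group in the meta position. The step drawn here, read from left to right, is a concerted [3,3] rearrangement of an O-allylic thiono compound to the S-allylic thiolo compound. Reactant and product share one formula, and a single molecule takes part in the step. The reactant holds an open chain of six atoms: S8 is double-bonded to C7, C7 is single-bonded to O5, O5 is single-bonded to the methylene carbon C9, C9 is single-bonded to C3, and C3 is double-bonded to the terminal methylene carbon C1. C1 and C9 are both methylene carbons on C3, and in the reactant C9 alone carries a heteroatom. Between the two ends of the chain, S8-C1 forms as a new bond, and in the middle of the chain O5-C9 breaks. S8-C7 drops to a single bond and C7-O5 rises to a double bond. C7 is then a carbonyl carbon bearing sulfur and the methoxy group. C3-C1 drops to a single bond and C9-C3 rises to a double bond. C9 is then the terminal methylene carbon of the new alkene, and C1 is a methylene carbon on sulfur. On geometries from B3LYP-D3(BJ)/def2-SVP throughout: electronic energies in the gas phase, with barriers from the reactant at its lowest located minimum. Between B3LYP-D3(BJ)/def2-SVP and B3LYP-D3(BJ)/def2-TZVP this step's barrier moves by -0.9 kcal/mol: from 24.2 kcal/mol to 23.3 kcal/mol. In its class, 201 steps computed alike, the same change comes to -1.4 kcal/mol in the median and to between -2.1 kcal/mol and -0.8 kcal/mol in eight of ten: this step lies inside that span. For a next step computed alike expect the barrier at B3LYP-D3(BJ)/def2-TZVP within 0.7 kcal/mol of its barrier at B3LYP-D3(BJ)/def2-SVP plus the class's median: of the steps counted, eight of ten or more bear that out. If nothing is added, this step's barrier at B3LYP-D3(BJ)/def2-SVP is 0.9 kcal/mol off the one at B3LYP-D3(BJ)/def2-TZVP; with the median added the sum reads 22.8 kcal/mol and misses by 0.5 kcal/mol: within the allowance. None of the 201 steps counted is this step.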